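Let us stand at the board and write the step out: `F[C:6]([CH:9]=[CH2:7])=[CH2:5].N#C/[CH:2]=[CH:1]\C#N>>N#C[C@H:2]1[CH2:7][CH:9]=[C:6](F)[CH2:5][C@H:1]1C#N`. We begin with what sits where. On the left, a fluorine stands on C6, an inner carbon of the chain C5, C6, C9, C7, and its neighbour C5 and the far end C7 bear nothing beyond hydrogen. C1 and C2 each bear one cyano group. Reading across the arrow, C7-C2 and C5-C1 are new bonds, and the six carbons C1, C2, C7, C9, C6 and C5 make up the ring of the product. C9-C6 gains double-bond character. C7-C9 and C6-C5 drop to single bonds, and C2-C1 drops to a single bond. The step drawn here, read from left to right, is a Diels-Alder reaction. In the transition state the reacting atoms form a ring of six atoms, and its shape is endo, with the cyano group as the reference group.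

How high is that saddle point? And when we say "the barrier", which of several correct numbers do we mean? The level is ωB97M-V/def2-TZVP//B3LYP-D3(BJ)/def2-SVP in the gas phase and the energies are given in electronic energy, unless something else is named; a barrier is counted from the separated molecules. On that convention the calculation gives a barrier of 19.5 kcal/mol in electronic energy above the separated molecules at ωB97M-V/def2-TZVP//B3LYP-D3(BJ)/def2-SVP in the gas phase.

We stay with this one saddle point and go through the kinds of energy. Zero-point energy comes in next, with a barrier of 21.0 kcal/mol in electronic energy with zero-point energy above the separated molecules at ωB97M-V/def2-TZVP//B3LYP-D3(BJ)/def2-SVP in the gas phase. Enthalpy comes after it, with a barrier of 20.2 kcal/mol in enthalpy above the separated molecules at ωB97M-V/def2-TZVP//B3LYP-D3(BJ)/def2-SVP in the gas phase. The free energy of activation is the free-energy difference between the saddle point and the separated reactants in a chosen standard state, the quantity that enters the rate constant. Here the saddle point carries a barrier of 33.6 kcal/mol in free energy (harmonic, 1 atm) above the separated molecules at ωB97M-V/def2-TZVP//B3LYP-D3(BJ)/def2-SVP in the gas phase. For the low modes we move to a barrier of 34.1 kcal/mol in free energy (low modes after Grimme, 1 atm) above the separated molecules at ωB97M-V/def2-TZVP//B3LYP-D3(BJ)/def2-SVP in the gas phase. The standard state comes at the end of this walk, with a barrier of 31.7 kcal/mol in free energy (harmonic, 1 M) above the separated molecules at ωB97M-V/def2-TZVP//B3LYP-D3(BJ)/def2-SVP in the gas phase and a barrier of 32.2 kcal/mol in free energy (low modes after Grimme, 1 M) above the separated molecules at ωB97M-V/def2-TZVP//B3LYP-D3(BJ)/def2-SVP in the gas phase.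

Now we hold the geometries still and turn to the level of theory. Keeping the structures of the saddle point and of the minima on both sides as B3LYP-D3(BJ)/def2-SVP gave them, the barrier in electronic energy above the separated molecules in the gas phase is 13.7 kcal/mol at B3LYP-D3(BJ)/def2-SVP, 12.8 kcal/mol at B3LYP-D3(BJ)/6-31G(d), 16.7 kcal/mol at B3LYP-D3(BJ)/def2-TZVP, 18.7 kcal/mol at M06-2X/def2-TZVP and 19.5 kcal/mol at ωB97M-V/def2-TZVP. We take these one at a time against the level that made the geometries. Set against B3LYP-D3(BJ)/def2-SVP, B3LYP-D3(BJ)/6-31G(d)//B3LYP-D3(BJ)/def2-SVP moves the barrier, counted from the separated molecules, by 0.9 kcal/mol, which counts as about the same, both in electronic energy in the gas phase. Next, set against B3LYP-D3(BJ)/def2-SVP, B3LYP-D3(BJ)/def2-TZVP//B3LYP-D3(BJ)/def2-SVP raises the barrier, counted from the separated molecules, by 3.0 kcal/mol, both in electronic energy in the gas phase. And set against B3LYP-D3(BJ)/def2-SVP, M06-2X/def2-TZVP//B3LYP-D3(BJ)/def2-SVP raises the barrier, counted from the separated molecules, by 5.0 kcal/mol, both in electronic energy in the gas phase.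

Where does the step lead? The path has a reaction energy of -42.4 kcal/mol in electronic energy between the minima at the two ends of the path at B3LYP-D3(BJ)/def2-SVP in the gas phase. The step has a reaction energy of -46.6 kcal/mol in electronic energy between the minima at the two ends of the path at ωB97M-V/def2-TZVP//B3LYP-D3(BJ)/def2-SVP in the gas phase.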